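`N#C[C@H](O)[CH2:6][OH:7]`

The bonds at stake are H7-H6, C6-H6, O7-H7 and O7-C6, all in the reaction `N#C[C@H](O)[CH2:6][OH:7]>>[H][H].N#C[C@H](O)[CH:6]=[O:7]`. This step is classed by the bonds that change in it: a hydrogen-hydrogen bond forms, a carbon-hydrogen bond breaks, a hydrogen-oxygen bond breaks and a carbon-oxygen single bond becomes a double bond; the other members are steps that start from one molecule, taken from two public data sets and computed anew, that share this pattern. The sorting looks at the changing bonds and at which of them share an atom, at nothing beyond in the molecule; the members hold up to 9 non-hydrogen atoms. The reactant `N#C[C@H](O)[CH2:6][OH:7]` is a single open-chain molecule with three carbon atoms in a row. At one end stands the cyano group, whose carbon is joined to the middle carbon of the chain. That middle carbon is a stereocentre: it bears the cyano group, a hydroxyl group, one hydrogen and C6. C6 ends the chain as a methylene carbon, with H6, a second hydrogen and O7 on it, and O7 carries H7. This end of the chain is a primary alcohol. The molecule as drawn carries no formal charge. H6 and H7 stand on neighbouring atoms. C6-H6 breaks and O7-H7 breaks. H7-H6 forms between these two hydrogens, and O7-C6 rises to a double bond. At the saddle point the reacting atoms H6, C6, O7 and H7 form a ring of four atoms. Two molecules result: dihydrogen `[H][H]` and the aldehyde `N#C[C@H](O)[CH:6]=[O:7]`, in which C6 keeps one hydrogen and O7 bears none. Both barriers count from the minimum at the reactant end of the path, at B3LYP-D3(BJ)/def2-SVP, with geometries and harmonic frequencies of that level, as an ideal gas at 298.15 K and 1 atm; in this class one molecule passes through the saddle point. To reach a free energy of activation the electronic barrier is corrected for zero-point energy, for thermal enthalpy and, through minus the temperature times its change, for entropy. In free energy the barrier of this step reads 85.4 kcal/mol, in electronic energy 91.4 kcal/mol: they differ by the correction, -6.0 kcal/mol. Over 102 counted steps of the class: a median correction of -5.9 kcal/mol, -6.9 kcal/mol to -5.4 kcal/mol for four in five; this step's correction lies inside that range. Taking 5.9 kcal/mol off the electronic barrier of each of these steps gave the one in free energy to within 1.0 kcal/mol in at least four cases in five: the margin to keep. Here: 91.4 kcal/mol less 5.9 kcal/mol leaves 85.5 kcal/mol, against 85.4 kcal/mol computed: 0.1 kcal/mol apart, inside the margin.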